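`CC(=O)OC[C@H:8](C(C)C)[C:1](=O)[N:2]=[N+:6]=[N-:3]`

The bonds to be made and broken at C8, C1, N2 and N6 can be read off the labelled reaction: `CC(=O)OC[C@H:8](C(C)C)[C:1](=O)[N:2]=[N+:6]=[N-:3]>>CC(=O)OC[C@H:8](C(C)C)[N:2]=[C:1]=O.[N:6]#[N:3]`. As drawn, from left to right, this step is a Curtius rearrangement.

Which bonds are new on the product side, and which are gone? C8-N2 is the one new bond. C8-C1 and N2-N6 are gone. Two further bonds change between atoms that stay joined: C1-N2 rises to a double bond, and N6-N3 rises to a triple bond.

What is each molecule? The left side holds a single molecule, an acyl azide. Its C1 bears a carbonyl oxygen and is joined to C8 and N2, and the chain of N2, N6 and N3 is the azide group, with a positive formal charge on N6 and a negative one on N3. The right side holds two molecules. One is an isocyanate, in which N2 is joined to C8 and doubly to C1, and C1 is doubly bonded to its oxygen. The other is dinitrogen, made up of N6 and N3, with neither atom charged.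

What sits at C8? This carbon carries one hydrogen, an isopropyl group and a methylene group whose oxygen belongs to an acetate ester.

Each reaction energy is taken between the separate, relaxed molecules of the two sides; the energies are electronic, in the gas phase; both levels are run on one set of geometries, from B3LYP-D3(BJ)/def2-SVP. The reaction energy of this step is -45.2 kcal/mol at B3LYP-D3(BJ)/def2-SVP, -50.3 kcal/mol at B3LYP-D3(BJ)/def2-TZVP: a shift of -5.1 kcal/mol. Over 224 counted steps of this class, shifts run from -5.4 kcal/mol to -4.5 kcal/mol in eight cases of ten, with a median of -4.8 kcal/mol; this step, one of those counted, lies inside that span. For a further step of this class, the class's rule gives that step's reaction energy at B3LYP-D3(BJ)/def2-TZVP as the one at B3LYP-D3(BJ)/def2-SVP less 4.8 kcal/mol, give or take 0.6 kcal/mol (how far that span reaches from its median); the margin is on the shift between the two levels alone, not on how accurate either level is. Worked on this step, -45.2 kcal/mol less 4.8 kcal/mol makes -50.0 kcal/mol, against -50.3 kcal/mol at B3LYP-D3(BJ)/def2-TZVP; the two values lie 0.3 kcal/mol apart, inside the margin.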